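In `O=[C:8]1[CH2:2][C:5](Cl)=[CH:4][C@H:7](c2ccccc2)[O:6]1>>O=[C:8]=[O:6].Cl[C:5](=[CH2:2])/[CH:4]=[CH:7]\c1ccccc1`, a phenyl group sits on C7, which is bonded to the ring oxygen O6, and the methylene carbon C2 is bonded to the carbonyl carbon C8; a chlorine atom sits on the alkene carbon C5. As drawn, from left to right, this step is a retro-hetero-Diels-Alder loss of carbon dioxide from a 3,6-dihydro-2-pyranone to a diene. The reactant `O=[C:8]1[CH2:2][C:5](Cl)=[CH:4][C@H:7](c2ccccc2)[O:6]1` is a six-membered cyclic ester. The ester link in its ring runs from C8 to O6, and the one carbon-carbon double bond of the ring lies between C5 and C4. The product side holds two molecules: carbon dioxide `O=[C:8]=[O:6]` and the open-chain diene `[CH2:2]=[C:5](Cl)/[CH:4]=[CH:7]\c1ccccc1`. The carbon of carbon dioxide is C8, O6 is one of its two oxygens, and the other is the carbonyl oxygen of the reactant. Two ring bonds break, C2-C8 and C7-O6, and the ring comes apart into that unit and the four-carbon chain of C2, C5, C4 and C7. No bond joins atoms that were apart in the reactant. C2-C5 rises to a double bond, and C4-C7 rises to a double bond, while C5-C4 drops to a single bond. O6-C8 also rises to a double bond. C2 becomes the methylene end of the diene and C7 its other end, with C5 and C4 as the inner carbons. Across C4-C7 the phenyl group stands cis to C5. The stereocentre at C7 is gone. A single level serves throughout, B3LYP-D3(BJ)/def2-SVP in the gas phase, for geometries and harmonic frequencies too; the class is one in which one molecule becomes two; a reaction energy here is the product side's energy less the reactant side's, taken between the separate, relaxed molecules of the two sides. This step's reaction energy: 3.1 kcal/mol in electronic energy, -0.3 kcal/mol with zero-point energy; the correction is -3.4 kcal/mol. Every vibration keeps some energy even at absolute zero, its zero-point energy; two molecules made from one have fewer vibrations together than the one had. Leaving the class aside and counting all 8,144 computed steps in which one molecule becomes two, none larger than 24 non-hydrogen atoms, the correction has a median of -3.8 kcal/mol, and four in five lie between -5.0 kcal/mol and -2.4 kcal/mol; for any such step of a class not counted here: take 3.8 kcal/mol off its electronic reaction energy; margin 1.4 kcal/mol. In this class by itself 492 steps are counted: a median correction of -3.6 kcal/mol, with four in five from -3.9 kcal/mol to -3.3 kcal/mol; this step's own correction lies inside that range. The reaction energy with zero-point energy of a further step of this class is estimated by its electronic reaction energy less 3.6 kcal/mol, the margin being 0.3 kcal/mol (how far that range reaches from its median); a margin here is on the correction alone, not on the reaction energy's own accuracy. On this step, by the count of molecules alone, 3.1 kcal/mol less 3.8 kcal/mol gives -0.7 kcal/mol, 0.4 kcal/mol from the computed -0.3 kcal/mol: inside the count's margin of 1.4 kcal/mol. The class's rule, worked likewise: 3.1 kcal/mol less 3.6 kcal/mol gives -0.5 kcal/mol, 0.2 kcal/mol from the computed -0.3 kcal/mol, inside the class's margin of 0.3 kcal/mol; of the two the class's rule lands nearer.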